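Start with the groups around the reacting atoms, as drawn: `O=c1o[cH:7][cH:8][cH:2][cH:3]1.Clc1cccc([CH:5]=[CH2:9])c1>>O=C1O[C@@H:7]2[CH:8]=[CH:2][C@H:3]1[C@@H:5](c1cccc(Cl)c1)[CH2:9]2`. As drawn, from left to right, this step is a Diels-Alder reaction of a 2-pyrone with an alkene.

On the left, the pyrone `O=c1[cH:3][cH:2][cH:8][cH:7]o1` is a six-membered ring holding one oxygen atom and a carbonyl group, a cyclic ester. C7 is the ring carbon bonded to the ring oxygen, and C3 is the ring carbon bonded to the carbonyl carbon. Each of them bears one hydrogen. Written with localised bonds, the ring has double bonds at C8-C7 and C3-C2 and a single bond at C2-C8. The partner, `[CH2:9]=[CH:5]c1cccc(Cl)c1`, is a styrene with a chlorine on its benzene ring, meta to the vinyl group. C5 is the vinyl carbon attached to that benzene ring, and C9 is the terminal methylene carbon.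

On the right, `O=C1O[C@@H:7]2[CH:8]=[CH:2][C@H:3]1[C@@H:5](c1cccc(Cl)c1)[CH2:9]2` is a bridged bicyclic lactone. Two bonds form: C3-C5 joins the aryl-bearing vinyl carbon to the ring carbon next to the carbonyl group, and C7-C9 joins the methylene carbon to the ring carbon next to the ring oxygen. No bond breaks outright. C8-C7, C3-C2 and C5-C9 each drop to a single bond, and C2-C8 rises to a double bond. C3 and C7 are the two bridgeheads of the product, with three two-atom bridges between them: the ester unit, C8 with C2, and C5 with C9. The product is drawn with a set configuration at C3, C5 and C7.

Throughout this class two molecules become one; the level is B3LYP-D3(BJ)/def2-SVP in the gas phase, for geometries and harmonic frequencies too; a reaction energy here is the product side's energy less the reactant side's, taken between the separate, relaxed molecules of the two sides. The electronic reaction energy of this step, -23.6 kcal/mol, becomes -18.9 kcal/mol with zero-point energy: the correction amounts to +4.7 kcal/mol. Joining two molecules into one turns part of their free motion into vibrations; each vibration holds zero-point energy even at absolute zero, and the product side carries more of that energy. Over 22,029 computed steps of every class in which two molecules become one (up to 28 non-hydrogen atoms), the corrections centre on a median of +4.5 kcal/mol, with four in five between +3.4 kcal/mol and +5.6 kcal/mol; a step of an unknown class can go by this: add 4.5 kcal/mol to its electronic reaction energy, give or take 1.1 kcal/mol. That count is mostly of cycloadditions, though, and a whole class of any kind can lie outside its margin. Counting this class alone, 317 steps give a median correction of +4.5 kcal/mol, four in five between +4.1 kcal/mol and +4.9 kcal/mol; this step's own correction lies inside that range. For a further step of the class: add 4.5 kcal/mol to its electronic reaction energy to obtain the one with zero-point energy; margin 0.4 kcal/mol, as far as that range reaches from the median; the margins told here describe the correction's spread, not the reaction energy's accuracy. Worked on this step, the rule by the count of molecules gives -19.1 kcal/mol; computed: -18.9 kcal/mol; 0.2 kcal/mol apart, inside the count's margin of 1.1 kcal/mol. The class's rule, worked likewise: -23.6 kcal/mol plus 4.5 kcal/mol gives -19.1 kcal/mol, 0.2 kcal/mol from the computed -18.9 kcal/mol, inside the class's margin of 0.4 kcal/mol; here the two rules come equally near.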